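The forecaster had before it only the drawn reactant `C[C@@:1](C(F)F)([CH2:2][CH:5]=[CH2:7])[CH:3]=[CH2:8]`, the drawn product `C/[C:1](C(F)F)=[CH:3]/[CH2:8][CH2:7][CH:5]=[CH2:2]`, the list of bonds that change and the statement that the saddle point is a boat; it had no number from the calculation. From the drawings alone the bookkeeping is plain. C1 is a quaternary carbon that bears a methyl group, a difluoromethyl group, the vinyl group that starts at C3 and the allyl group that starts at C2. C2-C1 breaks and C7-C8 forms between the two terminal alkene carbons. C1-C3 rises to a double bond and C5-C2 rises to a double bond. C7-C5 drops to a single bond and C3-C8 drops to a single bond. The six reacting carbons close a ring of six atoms at the transition state, in the boat shape.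

On the barrier, the forecaster reasoned that the boat arrangement sets the two allyl parts eclipsed over one another, and it expected this to cost energy relative to a chair. Against that, the forecaster argued that stretching the bond at the fully substituted C1 would bring relief. It also thought that partial radical character at such a centre would be well accommodated, so the barrier should come down compared with an unsubstituted diene. The forecaster weighed the penalty against the relief and expected the two to cancel in part.

On the geometry, the forecaster expected the breaking bond to be stretched well past a normal single bond. The forming bond should be somewhat longer still, since the forecaster thought that bond making would trail when the breaking end is stabilised as a radical. For the look of the saddle point, the forecaster judged the six-centre shift to be roughly synchronous, and central was what it expected.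

The optimised saddle point has a single imaginary frequency of 470i cm-1, and the path runs in one stage. For the new bond between the alkene ends, the structure shows C7-C8 at 2.27 Å at the transition state. The forecast of 2.25 Å for C7-C8 came out 0.02 Å too short, which counts as a hit. The bond at the quaternary carbon starts as C2-C1 at 1.55 Å at the reactant end of the path, and the saddle point has C2-C1 at 2.28 Å at the transition state. On this second distance, the forecast of 2.15 Å for C2-C1 came out 0.13 Å too short, which counts as a hit.

How far have the two bonds come? A convention is needed here: by bond order is meant the Wiberg bond order in the IAO basis, by charge the IAO charge, at B3LYP-D3(BJ)/def2-SVP. In these terms the calculation finds C7-C8 with a bond order of 0.36 at the transition state and C2-C1 with a bond order of 0.36. Counted as progress, C7-C8 has covered 37% of the way to its product bond order, while C2-C1 has covered 63% of the way to its product bond order. In the mean, the two forming and breaking bonds have made 50% of their change in bond order on average. As to where the saddle point lies along the change, the blind forecast that the transition state would be central holds: the saddle point is central.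

What remains is the height. For what follows, energies are given in electronic energy with zero-point energy at ωB97M-V/def2-TZVP//B3LYP-D3(BJ)/def2-SVP in the gas phase, unless something else is named, and a barrier is counted from the reactant at its lowest located minimum. The two sides are linked by a reaction energy in electronic energy with zero-point energy between the separate, relaxed molecules of the two sides at ωB97M-V/def2-TZVP//B3LYP-D3(BJ)/def2-SVP in the gas phase that comes to 0.4 kcal/mol. The climb to the boat saddle point comes out as a barrier in electronic energy with zero-point energy above the reactant at its lowest located minimum at ωB97M-V/def2-TZVP//B3LYP-D3(BJ)/def2-SVP in the gas phase that comes to 47.1 kcal/mol. The blind forecast of 38.0 kcal/mol for the barrier in electronic energy with zero-point energy above the reactant at its lowest located minimum at ωB97M-V/def2-TZVP//B3LYP-D3(BJ)/def2-SVP in the gas phase came out 9.1 kcal/mol too low.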